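`Cl[C:7]#[N+:2][O-:5].CC(=O)/[CH:6]=[CH:1]/C(C)C`

Start with the ring of atoms in which the bonds change: five atoms, C1, C6, O5, N2 and C7, drawn from two molecules in the reaction `Cl[C:7]#[N+:2][O-:5].CC(=O)/[CH:6]=[CH:1]/C(C)C>>CC(=O)[C@H:6]1[O:5][N:2]=[C:7](Cl)[C@@H:1]1C(C)C`.

The step drawn here, read from left to right, is a 1,3-dipolar cycloaddition of a nitrile oxide to an alkene.

What do you have on the left? One molecule is the nitrile oxide `Cl[C:7]#[N+:2][O-:5]`. Its chain runs from C7 through N2 to O5: C7 carries a chlorine atom and a triple bond to N2, N2 bears the formal positive charge, and O5 bears the formal negative one. The other molecule is the alkene `CC(=O)/[CH:6]=[CH:1]/C(C)C`. Its double bond is C1-C6, drawn trans, with an acetyl group on C6 and an isopropyl group on C1.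

And on the right? You find a single molecule, `CC(=O)[C@H:6]1[O:5][N:2]=[C:7](Cl)[C@@H:1]1C(C)C`, with no formal charges. Which atoms are newly joined? C7-C1 forms, linking the chlorine-bearing carbon to the isopropyl-bearing carbon. O5-C6 forms as well, linking the oxygen to the acetyl-bearing carbon. What happens to the multiple bonds? C7-N2 drops to a double bond, and C1-C6 drops to a single bond. C1 and C6 are both drawn as stereocentres in the product, each with its configuration specified.

Throughout this class two molecules become one; both reaction energies are taken between the separate, relaxed molecules of the two sides, the reactant side's energy being taken off the product side's; a single level serves throughout, B3LYP-D3(BJ)/def2-SVP in the gas phase, for geometries and harmonic frequencies too. The correction of this step is +3.7 kcal/mol: its reaction energy is -53.2 kcal/mol in electronic energy and -49.5 kcal/mol with zero-point energy. Every vibration keeps some energy even at absolute zero, its zero-point energy; one molecule made from two has more vibrations than the two had together. Whatever the class, over 22,029 computed steps in which two molecules become one, the largest with 28 non-hydrogen atoms, +4.5 kcal/mol is the median correction, and from +3.4 kcal/mol to +5.6 kcal/mol lie four in five; so a step of no known class is estimated by its electronic reaction energy plus 4.5 kcal/mol, with 1.1 kcal/mol as the margin. That margin comes from the classes counted, most of them cycloadditions, and holds less often outside them. In this one class 1,539 steps are counted: median correction +3.8 kcal/mol, four fifths of them between +3.0 kcal/mol and +4.6 kcal/mol; this step lies inside that range. The finer rule puts the reaction energy with zero-point energy of a further step of the class at its electronic reaction energy plus 3.8 kcal/mol, margin 0.8 kcal/mol, that range's farthest reach from its median; a margin here is on the correction alone, not on the reaction energy's own accuracy. Worked on this step, the rule by the count of molecules gives -48.7 kcal/mol; computed: -49.5 kcal/mol; 0.8 kcal/mol apart, inside the count's margin of 1.1 kcal/mol. By the class's rule the estimate is -53.2 kcal/mol plus 3.8 kcal/mol, or -49.4 kcal/mol: a gap of 0.1 kcal/mol to the computed -49.5 kcal/mol, inside that rule's margin of 0.8 kcal/mol; on this step the class's rule is the closer of the two. B3LYP-D3(BJ)/def2-SVP puts this step's electronic reaction energy too high: on the same geometries ωB97M-V/def2-TZVP gives -60.6 kcal/mol.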